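Have a look at the step as drawn: `C[N:5]=[N+:2]=[N-:6].FC(F)(F)[C:1]#[N:7]>>C[n:5]1[n:2][n:6][n:7][c:1]1C(F)(F)F`. As drawn, from left to right, this step is a 1,3-dipolar cycloaddition of an organic azide to a cyano group.

What stands on the reacting atoms? N5 carries a methyl group, and C1 carries a trifluoromethyl group. You can now name the two molecules on the left. One is methyl azide, a chain of three nitrogens, N5, N2 and N6, with a formal plus charge on the middle atom N2 and a formal minus charge on the terminal atom N6. The other is trifluoroacetonitrile, in which C1 and N7 share a triple bond. And on the right? There you find one molecule, a tetrazole: a ring of five atoms, four nitrogens and one carbon, with no formal charge on any of them. Which bonds are new? N5-C1 forms, joining the nitrogen that bears the methyl group to the carbon that bears the trifluoromethyl group. N6-N7 forms as well, joining the terminal nitrogen of the azide to the nitrogen of the cyano group. Which bonds are gone? You can search the right side for a missing link between two atoms of the left side, and you will find none.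

Both reaction energies are differences between the separate, relaxed molecules of the two sides, product side less reactant side; a single level serves throughout, B3LYP-D3(BJ)/def2-SVP in the gas phase, for geometries and harmonic frequencies too; the class is one in which two molecules become one; the free energies refer to 298.15 K and to ideal gases at 1 atm each; by the entropy term is meant minus the temperature times the step's change of entropy: plus where entropy falls, minus where it rises. This step has an electronic reaction energy of -39.8 kcal/mol; in free energy it stands at -24.8 kcal/mol: a correction of +15.0 kcal/mol. By itself the entropy term is +12.0 kcal/mol: of two molecules' translation and rotation only one molecule's is left in the product; the rest of the correction, +3.0 kcal/mol, is zero-point energy and thermal enthalpy. Class aside, over 30,148 computed steps in which two molecules become one, none larger than 28 non-hydrogen atoms, the median correction is +18.1 kcal/mol, four in five from +16.0 kcal/mol to +19.8 kcal/mol; for a similar step of a class not counted here the rule by the count of molecules says: add 18.1 kcal/mol to its electronic reaction energy; margin 2.1 kcal/mol. That margin comes from the classes counted, most of them cycloadditions, and does not hold for every class: many steps that join two molecules add only about 15 kcal/mol. In this one class 31 steps are counted: median correction +17.5 kcal/mol, four fifths of them between +16.9 kcal/mol and +18.2 kcal/mol; this step lies under that range. Knowing the class sharpens the estimate: add 17.5 kcal/mol to the electronic reaction energy of a further step to reach the one in free energy, margin 0.7 kcal/mol, and at least four in five of the counted corrections lie that near the median; what the margin covers is the correction's spread, not the error of a reaction energy. On this step the rule by the count of molecules gives -21.7 kcal/mol against -24.8 kcal/mol computed: 3.1 kcal/mol apart, outside the count's margin of 2.1 kcal/mol. By the class's median, -39.8 kcal/mol plus 17.5 kcal/mol, the estimate for this step is -22.3 kcal/mol: a gap of 2.5 kcal/mol to the computed -24.8 kcal/mol, outside the class's margin of 0.7 kcal/mol; the nearer estimate is the class's.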